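`N#Cc1ccc[c:6]([S@+:4]([CH2-:7])[CH2:3][CH3:5])c1`

Notes to self on this step. Start with the sulfur: S4 carries a positive formal charge and three carbon groups. One is the aryl ring, attached through C6, with a cyano group meta to that carbon. One is the methylene carbon C7, which carries a negative formal charge and sits directly on the sulfur. The third is an ethyl group, attached through C3; its terminal carbon C5 bears H5 among its three hydrogens. Reading along the chain gives C7, S4, C3, C5, H5. The whole reaction as drawn: `N#Cc1ccc[c:6]([S@+:4]([CH2-:7])[CH2:3][CH3:5])c1>>N#Cc1ccc[c:6]([S:4][CH3:7])c1.[CH2:3]=[CH2:5]`

As drawn, from left to right, this step is an alpha',beta elimination of a free sulfonium ylide over five centres, the ylide carbon taking the beta hydrogen, giving an alkene and a sulfide.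

Reading the two sides against each other: H5-C7 forms, H5-C5 breaks and C3-S4 breaks, while C5-C3 rises to a double bond. So C7 ends up as a methyl group on S4, the aryl ring stays on S4, and C3 and C5 leave as ethene. That makes one new bond and two broken ones, with H5 passing from one carbon to another. Three things are open for me here: where the top of the climb lies along the path, how high it is, and how the two bonds to H5 relate to each other.

Conventions for these notes, once. Unless something else is named, an energy here is an electronic energy at B3LYP-D3(BJ)/def2-SVP in the gas phase and a barrier is counted from the minimum at the reactant end of the path. The bond orders are of Wiberg's kind, in the IAO basis.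

Now along the path, keeping an eye on H5 and on the bond from C3 to S4. In the calculation, 25% into the stretch of the path in which the bonds change, the electronic energy at B3LYP-D3(BJ)/def2-SVP in the gas phase stands at 7.2 kcal/mol above the minimum at the reactant end of the path; H5-C7 is 2.31 Å long (bond order 0.05), H5-C5 is 1.11 Å long (0.90), C3-S4 is 2.00 Å long (0.68).

Where does the transition state lie? The transition state lies at 58% of the stretch of the path in which the bonds change. How high is it? The calculation gives a barrier that comes to 12.4 kcal/mol above the minimum at the reactant end of the path, in electronic energy at B3LYP-D3(BJ)/def2-SVP in the gas phase. Beside it goes a barrier that comes to 20.7 kcal/mol above the minimum at the reactant end of the path, in electronic energy at ωB97M-V/def2-TZVP//B3LYP-D3(BJ)/def2-SVP in the gas phase.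

How far have the bonds come at that place? The three forming and breaking bonds have made 34% of their change in bond order at the transition state, on average: by that measure (under 40% early, over 60% late) it is early; where it lies on the way, in per cent of the stretch, is another measure. Which stands further along there, C3-S4 or H5-C5? At the transition state, C3-S4 is further along than H5-C5. And C3-S4 against H5-C7? C3-S4 is further along than H5-C7 at the transition state. Do H5-C5 and H5-C7 change together or one after the other? Along the path H5-C5 and H5-C7 change together. Along the path the bonds change in one stage.

Past the top, look at H5 and at C3-S4 again: 75% into the stretch of the path in which the bonds change, the electronic energy at B3LYP-D3(BJ)/def2-SVP in the gas phase stands at 6.3 kcal/mol below the minimum at the reactant end of the path; H5-C7 is 1.14 Å long (bond order 0.82), H5-C5 is 1.76 Å long (0.13), C3-S4 is 2.39 Å long (0.20).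

From the point at 75% of that stretch the energy has 28.8 kcal/mol yet to fall to the minimum at the product end of the path. The step comes with a reaction energy of -35.1 kcal/mol between the minima at the two ends of the path, in electronic energy at B3LYP-D3(BJ)/def2-SVP in the gas phase.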